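`CO[C:6]1=[CH:10][C@H:8]2[O:11][C:5](=O)[C@@H:1]1[C:7](OC)=[C:3]2C>>CO[c:6]1[cH:10][cH:8][c:3](C)[c:7](OC)[cH:1]1.O=[C:5]=[O:11]`

`CO[C:7]1=[C:3](C)[C@H:8]2[CH:10]=[C:6](C(F)(F)F)[C@@H:1]1[C:5](=O)[O:11]2>>O=[C:5]=[O:11].CO[c:7]1[cH:1][c:6](C(F)(F)F)[cH:10][cH:8][c:3]1C`

The two reactions shown share their class: either one, taken from left to right as drawn, is a retro-Diels-Alder loss of carbon dioxide from the bicyclic adduct of a 2-pyrone and an alkyne.

Same in both: the left-hand side is one bicyclic molecule, a six-membered carbon ring C1, C6, C10, C8, C3, C7 bridged across C1 and C8 by C5 and O11, with a carbonyl oxygen on C5. C7 has a methoxy group, C3 a methyl group, and C1 and C8 one hydrogen each. The ring double bonds are C6-C10 and C7-C3. The right-hand side of each member is two molecules: carbon dioxide, made of C5, O11 and the carbonyl oxygen, and a substituted benzene ring built on the six ring carbons.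

Gone on the right: C1-C5 and C8-O11. O11-C5 rises to a double bond. In the ring, C1-C6, C1-C7, C10-C8 and C8-C3 gain double-bond character; C6-C10 and C7-C3, drawn double on the left, are bonds of the benzene ring on the right. No bond joins two atoms that were unbonded on the left.

The changed group is the one on C6: a methoxy group in the methoxy member, a trifluoromethyl group in the trifluoromethyl member. On the left it sits on a double-bond carbon directly bonded to C1, so it is on the atom next to C1, which loses C5. C8, the other atom losing a bond, is reached from C6 through C10. On the right the group is on benzene ring carbon C6, between C1 and C10.

A difference of 1.0 kcal/mol or less is too close to call; above that, the lower reaction energy is the more negative or less positive one; what is compared throughout is the electronic reaction energy in the gas phase; reactants and products keep the structures optimised at B3LYP-D3(BJ)/def2-SVP, at whichever level their energy is computed; one definition serves both members: right-hand side less left-hand side, taken between the separate, relaxed molecules of the two sides.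

At B3LYP/def2-SVP, -52.2 kcal/mol is computed as the reaction energy of the methoxy member, -54.7 kcal/mol as that of the trifluoromethyl member, so that the trifluoromethyl member lies 2.5 kcal/mol lower.

The methoxy member's reaction energy at B3LYP-D3(BJ)/def2-SVP amounts to -46.6 kcal/mol, the trifluoromethyl member's to -48.9 kcal/mol, so that the trifluoromethyl member lies 2.3 kcal/mol lower.

Subtracting the methoxy member's reaction energy from the trifluoromethyl member's gives the energy of a formal exchange: the trifluoromethyl member's reaction forwards, the methoxy member's backwards.

The step from B3LYP/def2-SVP to B3LYP-D3(BJ)/def2-SVP changes the reaction energy of the methoxy member by +5.6 kcal/mol and that of the trifluoromethyl member by +5.8 kcal/mol; the difference was -2.5 kcal/mol and becomes -2.3 kcal/mol: a change of 0.2 kcal/mol.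

In this class, where 326 pairs of 245 reactions are counted, 0.2 kcal/mol is the median size of a difference's change, 5.8 kcal/mol that of a reaction energy's shift; in eight pairs out of ten the change is 0.4 kcal/mol or less; a lower member can be named at B3LYP/def2-SVP in 248 pairs: at B3LYP-D3(BJ)/def2-SVP the same member is lower in 236, the other in none, and the call is too close in 12; that count includes this pair.

In the case of one more pair from this class, no correction is applied: the difference at B3LYP/def2-SVP is taken over at B3LYP-D3(BJ)/def2-SVP, and eight times out of ten that misses by 0.4 kcal/mol or less; in 236 of the 248 ranked pairs the lower member stays the same; single reaction energies are shifted at least twice as much, 5.8 kcal/mol against 0.2 kcal/mol in the median; the 0.4 kcal/mol reflects how the differences scatter, not how accurate either level is.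

In this pair the difference changes by 0.2 kcal/mol, within the rule's 0.4 kcal/mol; the trifluoromethyl member stays the lower member, at B3LYP/def2-SVP and at B3LYP-D3(BJ)/def2-SVP.

How often such an estimate holds was counted on some computed cases of the class; for further cases it may hold less often.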